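`Clc1ccc(/[CH:2]=[S+:4]/[O-:8])cc1.c1coc([C:7]#[CH:3])c1>>Clc1ccc([C@@H:2]2[S:4][O:8][C:7](c3ccco3)=[CH:3]2)cc1`

`Clc1ccc(/[CH:2]=[S+:4]/[O-:8])cc1.FC(F)(F)[C:7]#[CH:3]>>FC(F)(F)[C:7]1=[CH:3][C@H:2](c2ccc(Cl)cc2)[S:4][O:8]1`

The two reactions drawn here belong to one class: read from left to right, each is a 1,3-dipolar cycloaddition of a sulfine (a thiocarbonyl oxide) to an alkyne.

One group is all that separates the two drawings: the substituent on C7 of the alkyne, a furan ring in the 2-furyl member and a trifluoromethyl group in the trifluoromethyl member. The sulfine is the same molecule in both. Its C2 carries one hydrogen and a para-chlorophenyl ring and is double-bonded to S4. S4 bears a formal positive charge, and O8, bonded to S4, bears a formal negative charge. The alkyne is a terminal one: C3 holds the hydrogen and is triple-bonded to C7. In the 2-furyl member, C7 is attached to the furan carbon next to the ring oxygen; in the trifluoromethyl member, C7 is attached to a carbon bearing three fluorines.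

In both reactions two bonds form, C2-C3 and O8-C7, and no bond is drawn as breaking. C2-S4 drops to a single bond, and C3-C7 drops to a double bond. The changed group stands directly on C7, an atom that gains a bond, and C7 is one of the two alkyne carbons taken into the ring. Each product is an uncharged five-membered ring running C2, S4, O8, C7, C3, with sulfur and oxygen joined to each other. C2 is a stereocentre as drawn, and the furan ring or the trifluoromethyl group remains on C7.

Both kinds of energy rest on the geometries computed at B3LYP-D3(BJ)/def2-SVP, and the harmonic frequencies are computed there too; the zero of both barriers is the separated molecules; which barrier is the lower is said only for gaps over 1.0 kcal/mol; the level B3LYP-D3(BJ)/def2-SVP and the gas phase apply to every barrier here; a free energy here means 298.15 K and an ideal gas at 1 atm for every molecule; from two separated molecules a barrier in free energy also counts the free motion that is lost when the two move as one at the saddle point, which the electronic energy leaves out.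

In electronic energy one finds a barrier of 9.5 kcal/mol for the 2-furyl member and of 8.3 kcal/mol for the trifluoromethyl member, a gap of 1.2 kcal/mol with the trifluoromethyl member as the lower.

The barriers in free energy are 22.0 kcal/mol for the 2-furyl member and 21.5 kcal/mol for the trifluoromethyl member; at 0.5 kcal/mol apart the two are too close to call.

With the change of the kind of energy the 2-furyl member's barrier moves by +12.5 kcal/mol and the trifluoromethyl member's by +13.2 kcal/mol; the gap between the two, counted as the trifluoromethyl member's barrier less the 2-furyl member's, changes from -1.2 kcal/mol to -0.5 kcal/mol, by 0.7 kcal/mol.

For the 562 pairs counted in this class, which 457 reactions make up, a barrier's move has a median size of 13.5 kcal/mol, a gap's move one of 0.4 kcal/mol, and eight of ten gaps move by no more than 0.7 kcal/mol; among the 276 pairs with a called gap in electronic energy the order is the same in free energy for 221, the other way round for none and too close to call for 55; this pair is one of those counted.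

Turning to a further pair of the class, carry the gap over from electronic energy to free energy unchanged and allow 0.7 kcal/mol, which covers eight cases of ten; a single barrier is another matter: its median move, 13.5 kcal/mol, is at least twice the gap's, 0.4 kcal/mol; the 0.7 kcal/mol comes from the spread of the gaps' moves and says nothing of the error of the harmonic treatment.

Here the gap moves by 0.7 kcal/mol, which is within the allowance of 0.7 kcal/mol; and the order that is called in electronic energy cannot be called in free energy.

How often such an estimate holds was counted on some computed cases of the class; for further cases it may hold less often.

Oxidised sulfur needs a larger basis than def2-SVP. With the geometries unchanged, a better level, ωB97M-V/def2-TZVP, gives electronic barriers of 19.3 kcal/mol for the 2-furyl member and 17.0 kcal/mol for the trifluoromethyl member. In free energy, by the same corrections as above, they become 31.8 kcal/mol for the 2-furyl member and 30.2 kcal/mol for the trifluoromethyl member, so there the trifluoromethyl member has the lower barrier.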